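What sits on the reacting atoms of `COC(=O)c1ccc([C:1]#[N+:2][N-:9][C:4](C)=[O:6])cc1>>COC(=O)c1ccc(-[c:1]2[n:2][n:9][c:4](C)[o:6]2)cc1`? C1 carries a benzene ring, and that ring holds a methyl ester group at the position para to C1. C1 also has a triple bond to N2, which bears a formal positive charge. N2 is bonded to N9, which bears a formal negative charge. N9 in turn carries C4, the carbonyl carbon of an acetyl group: C4 holds a methyl group and has a double bond to O6.

The step drawn here, read from left to right, is a ring closure of an N-acyl nitrile imine to a 1,3,4-oxadiazole.

Which bond is new? One bond forms, C1-O6, and it joins the carbonyl oxygen to the carbon that holds the benzene ring.

What does the new ring look like? The product has a ring of five atoms, in the order C1, N2, N9, C4, O6, with O6 bonded back to C1. The benzene ring stands on C1 and the methyl group on C4.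

What becomes of the bonds already present? Written with alternating bonds, the product has a double bond between C1 and N2, where the reactant has a triple bond. N9-C4 rises to a double bond. C4-O6 drops to a single bond.

Where do the formal charges end up? In the product, neither nitrogen bears one.

One level serves throughout, B3LYP-D3(BJ)/def2-SVP, and the energies are electronic; a barrier is counted from the reactant at its lowest located minimum; every structure stays as optimised in the gas phase; a solvent model changes the energy alone.

The barrier of this step is 6.0 kcal/mol in the gas phase, 6.7 kcal/mol in a conductor-like polarizable continuum model of toluene: a change of +0.7 kcal/mol.

Across the 134 steps counted in this class, the median shift of the barrier is +0.8 kcal/mol; eight of ten lie between +0.3 kcal/mol and +1.0 kcal/mol; this step, itself counted, lies within that span.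

When a further step of the class is taken up, to get the barrier in the conductor-like model of toluene, add 0.8 kcal/mol to the one in the gas phase, plus or minus 0.5 kcal/mol, the span's greatest distance from the median; the margin tells how well the one medium's barrier can stand in for the other's, nothing on the continuum model's accuracy; with 0.5 kcal/mol of margin on 0.8 kcal/mol, eight cases of ten share the sign of the shift, while its size runs from +0.3 kcal/mol to +1.0 kcal/mol.

Taking this step as the case, 6.0 kcal/mol plus 0.8 kcal/mol is 6.8 kcal/mol, beside 6.7 kcal/mol computed in the conductor-like model of toluene, so that 0.1 kcal/mol lies between the two, inside the margin; with nothing added the gap would be 0.7 kcal/mol.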